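Two bonds have to be made in `COC(=O)[CH:7]=[N+:8]=[N-:3].C/[CH:2]=[N:4]/C>>COC(=O)[C@@H:7]1[N:8]=[N:3][N:4](C)[C@H:2]1C`, C7-C2 and N3-N4, and none has to be broken. As drawn, from left to right, this step is a 1,3-dipolar cycloaddition of a diazo compound to an imine. The diazo compound is methyl diazoacetate: C7 carries one hydrogen and the methyl ester group and is doubly bonded to N8, which is doubly bonded in turn to the terminal N3. N8 bears the formal positive charge and N3 the formal negative charge. In the imine, C2 is doubly bonded to N4; C2 carries one hydrogen and a methyl group, N4 carries a methyl group, and the drawing places these two methyl groups on opposite sides of the double bond. The new bonds pair the diazo carbon with the imine carbon and the terminal diazo nitrogen with the imine nitrogen. C7-N8 drops to a single bond, and C2-N4 drops to a single bond. The product is a neutral five-membered ring with the sequence C7, N8, N3, N4, C2, and C7 and C2 are stereocentres in it, each drawn with a defined configuration. Barriers are heights above the separated molecules; no structure was relaxed in a solvent model: each such model acts on the gas-phase geometries as they are; all barriers rest on electronic energies from B3LYP-D3(BJ)/def2-SVP. The barrier of this step is 21.2 kcal/mol in a conductor-like polarizable continuum model of acetonitrile, 20.2 kcal/mol in the SMD (solvation model based on density) continuum model of acetonitrile, and the shift is -1.0 kcal/mol. Looking at all 65 counted steps of this class, a median shift of -0.9 kcal/mol is found, and a span of -1.5 kcal/mol to -0.4 kcal/mol for eight of ten; this step, itself counted, lies within that span. For a further step that belongs to this class, to get the barrier in the SMD model of acetonitrile, take 0.9 kcal/mol off the one in the conductor-like model of acetonitrile, plus or minus 0.6 kcal/mol (so far does the span reach from its median); the margin is on the shift alone, not on how true either model is; the margin of this class is larger than half of its median shift (0.6 kcal/mol against 0.9 kcal/mol): in eight of ten counted steps the barrier shifts the same way, by -1.5 kcal/mol at one end and -0.4 kcal/mol at the other. Taking this step as the case, 21.2 kcal/mol less 0.9 kcal/mol is 20.3 kcal/mol; the calculation in the SMD model of acetonitrile gives 20.2 kcal/mol; the gap, 0.1 kcal/mol, lies inside the margin; without the 0.9 kcal/mol of the rule the gap is 1.0 kcal/mol.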